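`C[N:9]([C:5](C(F)F)=[O:6])[Si:7](C)(C)C>>C/[N:9]=[C:5](\C(F)F)[O:6][Si:7](C)(C)C`

`COC[C:5](=[O:6])[N:9](C)[Si:7](C)(C)C>>COC/[C:5]([O:6][Si:7](C)(C)C)=[N:9]\C`

Each of the two reactions drawn here, read from left to right, is a 1,3-shift of a silyl group from nitrogen to oxygen.

What stays the same in both reactions is the amide core and the silyl group that shifts across it. In each starting material, the carbonyl carbon C5 is double-bonded to oxygen O6 and single-bonded to nitrogen N9. N9 carries a methyl group and a trimethylsilyl group, whose silicon is Si7. In both the difluoromethyl member and the methoxymethyl member, the new bond Si7-O6 forms and Si7-N9 breaks. In the same step, N9-C5 rises to a double bond and C5-O6 drops to a single bond.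

The one group that is changed sits on C5. The difluoromethyl member has a carbon there bearing two fluorines and one hydrogen. The methoxymethyl member has a methylene carbon bearing a methoxy group. C5 is bonded directly to N9 and O6, the two atoms where silicon leaves and arrives, so the changed group stands on the atom next to both. C5 keeps its three neighbours throughout.

Each product is a silyl imidate: C5 is double-bonded to N9, which keeps its methyl group, and single-bonded to O6, which now carries the trimethylsilyl group.

For either member a barrier is the height above the reactant at its lowest located minimum; no structure is optimised anew for either level: the geometries are those of B3LYP-D3(BJ)/def2-SVP; all barriers here are electronic energies in the gas phase; a gap is called only where it is larger than 1.0 kcal/mol.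

At M06-2X/def2-TZVP the calculation gives 20.2 kcal/mol for the difluoromethyl member and 17.1 kcal/mol for the methoxymethyl member; between the two lies a gap of 3.1 kcal/mol, the methoxymethyl member being the lower.

The difluoromethyl member comes to a barrier of 18.6 kcal/mol at ωB97M-V/def2-TZVP, the methoxymethyl member to one of 15.9 kcal/mol; the gap is 2.7 kcal/mol, and the lower barrier is the methoxymethyl member's.

The difluoromethyl member's barrier moves by -1.6 kcal/mol from M06-2X/def2-TZVP to ωB97M-V/def2-TZVP, the methoxymethyl member's by -1.2 kcal/mol; the methoxymethyl member's barrier less the difluoromethyl member's makes a gap of -3.1 kcal/mol before the change and of -2.7 kcal/mol after, a move of 0.4 kcal/mol.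

Over 244 counted pairs, made of 171 reactions of this class, 1.3 kcal/mol is the median size of a barrier's move and 0.3 kcal/mol that of a gap's; eight of ten gaps move by 0.7 kcal/mol or less; among the 154 pairs with a called gap at M06-2X/def2-TZVP the order is the same at ωB97M-V/def2-TZVP for 135, the other way round for none and too close to call for 19; the count takes in this pair too.

Turning to a further pair of the class, take the gap at M06-2X/def2-TZVP as the estimate of the gap at ωB97M-V/def2-TZVP, usually to within 0.7 kcal/mol; a single barrier is another matter: its median move, 1.3 kcal/mol, is at least twice the gap's, 0.3 kcal/mol; these numbers leave aside how near either level comes to the truth.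

With 0.4 kcal/mol, the move of this pair's gap lies within the allowance of 0.7 kcal/mol; and the order stands: the lower barrier is the methoxymethyl member's at M06-2X/def2-TZVP and at ωB97M-V/def2-TZVP.

How often such an estimate holds was counted on some computed cases of the class; for further cases it may hold less often.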